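`CO[CH2:3][C:9]1([Se@@:8](C)=[O:5])CCCCC1`

Three bonds concern you here, H3-O5, H3-C3 and C9-Se8, and you read them off the reaction as drawn: `CO[CH2:3][C:9]1([Se@@:8](C)=[O:5])CCCCC1>>CO[CH:3]=[C:9]1CCCCC1.C[Se:8][OH:5]`. The step drawn here, read from left to right, is a selenoxide syn elimination. Start with the one reactant, `CO[CH2:3][C:9]1([Se@@:8](C)=[O:5])CCCCC1`. What sits at C9? C9 is a member of a six-membered ring of carbons, and beyond its two ring neighbours it bears Se8 and C3, with no hydrogen on it. And at Se8? The selenium carries three groups as drawn: C9, a methyl group and O5, with O5 drawn doubly bonded to it, and Se8 is drawn as a defined stereocentre. Now look at C3: it is a methylene carbon, bearing C9, the oxygen of a methoxy group and two hydrogens, one of which is H3. Where does H3 end up? H3-C3 breaks and H3-O5 forms, which puts H3 on the oxygen of the selenium group. C9-Se8 breaks as well, and C3-C9 rises to a double bond. What comes out? Two molecules. In `CO[CH:3]=[C:9]1CCCCC1`, C3 bears the methoxy group and one hydrogen. In `C[Se:8][OH:5]`, Se8 bears the methyl group and a singly bonded O5, and O5 bears the former H3. The two barriers are taken from the reactant at its lowest located minimum; one level serves throughout, B3LYP-D3(BJ)/def2-SVP, for geometries and harmonic frequencies too; free energies are for an ideal gas at 1 atm, 298.15 K; in this class one molecule passes through the saddle point. To reach a free energy of activation the electronic barrier is corrected for zero-point energy, for thermal enthalpy and, through minus the temperature times its change, for entropy. A correction of -3.4 kcal/mol leads from this step's barrier of 17.4 kcal/mol in electronic energy to 14.0 kcal/mol in free energy. Counted over 158 of the class's steps, the correction has a median of -3.6 kcal/mol; the middle four fifths reach from -4.4 kcal/mol to -2.9 kcal/mol; the step told here lies inside that range. The class's lesson for a further step: electronic barrier less 3.6 kcal/mol for the barrier in free energy; a margin of 0.8 kcal/mol covered at least four in five counted steps. The rule's answer for this step is 13.8 kcal/mol, the calculated barrier 14.0 kcal/mol; they part by 0.2 kcal/mol: inside the margin. On the same geometries the more reliable ωB97M-V/def2-TZVP gives this step an electronic barrier of 25.9 kcal/mol.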